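The reactant `O=[C:4]1[O:5][C@H:2]2[CH:8]=[CH:9][C@@H:1]1[C@@H](c1ccccn1)C2` is a bicycle with C1 and C2 as its bridgeheads, joined by three bridges of two atoms each. One bridge is the lactone unit: C4 bears the carbonyl oxygen and sits on C1, and the ring oxygen O5 sits on C2. The second bridge is the alkene, with C9 on C1 and C8 on C2. The third bridge is saturated: its methylene group sits on C2, and its other carbon, bonded to C1, carries a pyridine ring, attached through the ring carbon next to the pyridine nitrogen. C1 therefore has the carbonyl carbon, an alkene carbon and the substituted carbon as neighbours, while C2 has the ring oxygen, an alkene carbon and the methylene group. The lactone ring has six members.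

The step as drawn is `O=[C:4]1[C@H:1]2[C@@H](c3ccccn3)C[C@H:2]([CH:8]=[CH:9]2)[O:5]1>>O=[C:4]=[O:5].c1ccc([C@H]2C[CH:2]=[CH:8][CH:9]=[CH:1]2)nc1`. As drawn, from left to right, this step is a retro-Diels-Alder loss of carbon dioxide from the bicyclic adduct of a 2-pyrone and an alkene. Two bonds break, C1-C4 and C2-O5. C4 and O5 leave with the carbonyl oxygen as carbon dioxide, and O5-C4 rises to a double bond. In the ring that remains, C1-C9 and C8-C2 each rise to a double bond, and C9-C8 drops to a single bond. The product ring has six members and holds the pyridine substituent. No bond of the pyridine ring is drawn as changing.

Throughout, by bond order is meant the Wiberg bond order in the IAO basis, by charge the IAO charge. Unless something else is named, an energy here is an electronic energy at B3LYP-D3(BJ)/def2-SVP in the gas phase, and a barrier is counted from the minimum at the reactant end of the path. Attention goes to C1-C4 and C2-O5, the two bonds drawn as breaking: 23% into the stretch of the path in which the bonds change, the electronic energy at B3LYP-D3(BJ)/def2-SVP in the gas phase stands at 21.2 kcal/mol above the minimum at the reactant end of the path; C1-C4 is 1.57 Å long (bond order 0.87), C2-O5 is 1.89 Å long (0.64). Where does the transition state lie? The transition state lies at 52% of the stretch of the path in which the bonds change. Judged by how far the bond changes have come at the transition state, 54% on average (under 40% early, over 60% late), the transition state is central; the per cent of the stretch says where it lies on the way, which is another measure. How high does that saddle point stand? The calculation finds a barrier of 32.1 kcal/mol in electronic energy above the minimum at the reactant end of the path at B3LYP-D3(BJ)/def2-SVP in the gas phase. Beside it stands a barrier of 39.1 kcal/mol in electronic energy above the minimum at the reactant end of the path at ωB97M-V/def2-TZVP//B3LYP-D3(BJ)/def2-SVP in the gas phase. Do C1-C4 and C2-O5 change together or one after the other? Along the path C1-C4 lags behind C2-O5. C2-O5 is half changed at 39% of the stretch of the path in which the bonds change, and C1-C4 is half changed at 60% of that stretch. At the transition state, C2-O5 is further along than C1-C4. Along the path the bonds change in one stage.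

The next point again concerns C1-C4 and C2-O5: 96% into the stretch of the path in which the bonds change, the electronic energy at B3LYP-D3(BJ)/def2-SVP in the gas phase stands at 11.8 kcal/mol above the minimum at the reactant end of the path; C1-C4 is 2.34 Å long (bond order 0.10), C2-O5 is 2.49 Å long (0.02). At 96% of that stretch the path is not yet at its end: the energy there lies 21.6 kcal/mol above the minimum at the product end of the path. The step comes out with a reaction energy of -9.8 kcal/mol in electronic energy between the minima at the two ends of the path at B3LYP-D3(BJ)/def2-SVP in the gas phase.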